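The reaction as drawn is `[N-:2]=[N+:4]=[O:7].CC(=O)N[CH:9]=[CH2:1]>>CC(=O)N[C@H:9]1[O:7][N:4]=[N:2][CH2:1]1`. On the alkene, C9 carries the nitrogen of the acetylamino group, and C1 is a methylene end with no substituent. In the three-atom chain, O7 is the terminal oxygen, N2 is the terminal nitrogen with the formal negative charge, and N4 is the central atom with the formal positive charge. The step drawn here, read from left to right, is a 1,3-dipolar cycloaddition of nitrous oxide to an alkene. The new bonds O7-C9 and N2-C1 form in this step, and the product holds a ring of five atoms: C9, O7, N4, N2 and C1.

The drawing leaves two questions open. How high is the saddle point between these two ends? And which number carries the name of barrier, when several kinds of energy and two starting points are in play?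

The setting, unless another is named: electronic energy, ωB97M-V/def2-TZVP//B3LYP-D3(BJ)/def2-SVP, the gas phase, with a barrier measured from the separated molecules. On that footing the step faces a barrier that comes to 28.0 kcal/mol in electronic energy above the separated molecules at ωB97M-V/def2-TZVP//B3LYP-D3(BJ)/def2-SVP in the gas phase. With zero-point energy included, the step has a barrier that comes to 29.4 kcal/mol in electronic energy with zero-point energy above the separated molecules at ωB97M-V/def2-TZVP//B3LYP-D3(BJ)/def2-SVP in the gas phase. The enthalpy of activation is the difference in enthalpy between the transition state and the starting point of the count. For this quantity the calculation finds a barrier that comes to 28.4 kcal/mol in enthalpy above the separated molecules at ωB97M-V/def2-TZVP//B3LYP-D3(BJ)/def2-SVP in the gas phase. Free energy in its harmonic form brings a barrier that comes to 40.9 kcal/mol in free energy (harmonic, 1 atm) above the separated molecules at ωB97M-V/def2-TZVP//B3LYP-D3(BJ)/def2-SVP in the gas phase. Treating the low modes after Grimme brings a barrier that comes to 40.8 kcal/mol in free energy (low modes after Grimme, 1 atm) above the separated molecules at ωB97M-V/def2-TZVP//B3LYP-D3(BJ)/def2-SVP in the gas phase. The standard state is the next choice: the harmonic treatment gives a barrier that comes to 39.0 kcal/mol in free energy (harmonic, 1 M) above the separated molecules at ωB97M-V/def2-TZVP//B3LYP-D3(BJ)/def2-SVP in the gas phase, and the Grimme treatment gives a barrier that comes to 38.9 kcal/mol in free energy (low modes after Grimme, 1 M) above the separated molecules at ωB97M-V/def2-TZVP//B3LYP-D3(BJ)/def2-SVP in the gas phase.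

From where is the climb counted? The two partners also form a complex, a minimum at the reactant end of the path and a starting point of its own. Counted from there, the step has a barrier that comes to 30.6 kcal/mol in electronic energy above the complex of the two partners at ωB97M-V/def2-TZVP//B3LYP-D3(BJ)/def2-SVP in the gas phase. In free energy the same starting point gives a barrier that comes to 33.7 kcal/mol in free energy (harmonic, 1 atm) above the complex of the two partners at ωB97M-V/def2-TZVP//B3LYP-D3(BJ)/def2-SVP in the gas phase. How far apart do the two zeros lie? Counted from the complex of the two partners the barrier in electronic energy at B3LYP-D3(BJ)/def2-SVP in the gas phase is 3.8 kcal/mol higher than counted from the separated molecules. One caution: in a basis of this size each partner borrows the other's basis functions once the two are close, which lowers the complex and the transition state by a few kcal/mol against the separated molecules (basis-set superposition).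

Where does the step lead? The path has a -0.6 kcal/mol reaction energy in electronic energy between the minima at the two ends of the path at B3LYP-D3(BJ)/def2-SVP in the gas phase. The step has a -7.5 kcal/mol reaction energy in electronic energy between the minima at the two ends of the path at ωB97M-V/def2-TZVP//B3LYP-D3(BJ)/def2-SVP in the gas phase.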